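Which bonds have to be made, named by atom label, can be read from the reaction as drawn: `O=[N+]([O-])c1cccc([N:8]=[N+:9]=[N-:7])c1.CS(=O)(=O)[C:5]#[N:6]>>CS(=O)(=O)[c:5]1[n:8](-c2cccc([N+](=O)[O-])c2)[n:9][n:7][n:6]1`. The step drawn here, read from left to right, is a 1,3-dipolar cycloaddition of an organic azide to a cyano group.

Two bonds form, N8-C5 and N7-N6, and none breaks. One molecule is an aryl azide: a benzene ring carrying a nitro group and, with one ring carbon between the two substituents, the nitrogen chain N8, N9, N7. N8 is the nitrogen attached to the benzene ring, N9 is the middle nitrogen with the formal plus charge, and N7 is the end nitrogen with the formal minus charge. In the other molecule, a methylsulfonyl group, whose sulfur bears two oxygens and a methyl group, is attached through that sulfur to C5 of the cyano group. C5 is triply bonded to N6, and N6 carries nothing else. The two ends of the azide are the atoms that react: N8 bonds to the cyano carbon C5, and N7 bonds to the cyano nitrogen N6.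

The product holds a new five-membered ring of one carbon and four nitrogens, made up of C5, N8, N9, N7 and N6. In it N8 bears the nitrophenyl group and C5 bears the methylsulfonyl group. N8-N9 and N9-N7, drawn double in the azide, and C5-N6, drawn triple in the cyano group, are now bonds of that ring.

Gas phase, electronic energies, barriers from the separated molecules; the geometries come from B3LYP-D3(BJ)/def2-SVP. This step's barrier reads 9.6 kcal/mol at B3LYP-D3(BJ)/def2-SVP and 16.1 kcal/mol at B3LYP-D3(BJ)/def2-TZVP, a move by +6.5 kcal/mol. In its class 31 steps are computed alike, median move +5.4 kcal/mol; eight of ten moves range from +4.5 kcal/mol to +7.5 kcal/mol: this step lies inside that span. For a next step computed alike expect the barrier at B3LYP-D3(BJ)/def2-TZVP within 2.1 kcal/mol of its barrier at B3LYP-D3(BJ)/def2-SVP plus the class's median: it held in eight of ten or more of these steps. The bare distance between this step's two barriers is 6.5 kcal/mol; the sum with the median is 15.0 kcal/mol, 1.1 kcal/mol the distance left: within the allowance. This step is one of the 31 steps counted.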